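Bonds to break in `C[Si](C)(C)C[C:5]1=[C:9](C#N)[C@H:7]2O[C@@H:1]1[CH:6]=[CH:8]2>>C[Si](C)(C)C[c:5]1[c:9](C#N)[cH:7]o[cH:1]1.[CH:8]#[CH:6]`: C7-C8 and C1-C6, and nothing new is drawn between atoms that start unbonded. The labels make the skeleton easy to read. C1 and C7 are the two bridgehead carbons, joined through the ring oxygen, and the six-membered carbon ring runs C1, C5, C9, C7, C8, C6. C5 carries the trimethylsilylmethyl group, C9 carries the cyano group, and C6 and C8 are the two alkene carbons that bear only hydrogen. With C7-C8 and C1-C6 broken, C6 and C8 leave as the alkyne, and C6-C8 ends as a triple bond. The five-membered ring of C1, C5, C9, C7 and the oxygen remains. In that ring C7-C9 rises to a double bond, C5-C1 rises to a double bond, and C9-C5 drops to a single bond.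

The step drawn here, read from left to right, is a retro-Diels-Alder loss of an alkyne from a 7-oxanorbornadiene to a furan.

The saddle point and the minima on both sides were optimised at B3LYP-D3(BJ)/def2-SVP, and every other level here is a single point on those geometries. Three things are open for me. How far does each other level move the barrier? How high is the barrier at each level? What does the reaction energy come to at each?

For the energies, barriers are counted from the reactant at its lowest located minimum; unless something else is named they are given in electronic energy, in the gas phase, at B3LYP-D3(BJ)/def2-SVP.

Shifts come before barriers, with the two levels on the same basis set taken ahead of the one on another basis set. To begin, set against B3LYP-D3(BJ)/def2-SVP, B3LYP/def2-SVP//B3LYP-D3(BJ)/def2-SVP moves the barrier, counted from the reactant at its lowest located minimum, by 0.3 kcal/mol, which counts as about the same, both in electronic energy in the gas phase. Next, on the same basis set, set against B3LYP-D3(BJ)/def2-SVP, PBE0-D3(BJ)/def2-SVP//B3LYP-D3(BJ)/def2-SVP raises the barrier, counted from the reactant at its lowest located minimum, by 5.7 kcal/mol, both in electronic energy in the gas phase. Finally, with another basis set as well, set against B3LYP-D3(BJ)/def2-SVP, M06-2X/6-311+G(d,p)//B3LYP-D3(BJ)/def2-SVP moves the barrier, counted from the reactant at its lowest located minimum, by 1.0 kcal/mol, which counts as about the same, both in electronic energy in the gas phase.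

Now the barriers themselves, starting from the level of the geometry. The step has to cross a barrier in electronic energy above the reactant at its lowest located minimum at B3LYP-D3(BJ)/def2-SVP in the gas phase that comes to 40.1 kcal/mol. Beside it stands a barrier in electronic energy above the reactant at its lowest located minimum at B3LYP/def2-SVP//B3LYP-D3(BJ)/def2-SVP in the gas phase that comes to 39.8 kcal/mol. Then comes a barrier in electronic energy above the reactant at its lowest located minimum at PBE0-D3(BJ)/def2-SVP//B3LYP-D3(BJ)/def2-SVP in the gas phase that comes to 45.8 kcal/mol. The series closes with a barrier in electronic energy above the reactant at its lowest located minimum at M06-2X/6-311+G(d,p)//B3LYP-D3(BJ)/def2-SVP in the gas phase that comes to 41.1 kcal/mol.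

The remaining question concerns the two ends of the step, in the same order of levels. For `C[Si](C)(C)CC1=C(C#N)[C@@H]2C=C[C@H]1O2` going to `C[Si](C)(C)Cc1cocc1C#N` and `C#C`, the calculation arrives at a 19.7 kcal/mol reaction energy in electronic energy between the separate, relaxed molecules of the two sides at B3LYP-D3(BJ)/def2-SVP in the gas phase. Beside it stands a 13.7 kcal/mol reaction energy in electronic energy between the separate, relaxed molecules of the two sides at B3LYP/def2-SVP//B3LYP-D3(BJ)/def2-SVP in the gas phase. Then comes a 29.0 kcal/mol reaction energy in electronic energy between the separate, relaxed molecules of the two sides at PBE0-D3(BJ)/def2-SVP//B3LYP-D3(BJ)/def2-SVP in the gas phase. The series closes with an 18.1 kcal/mol reaction energy in electronic energy between the separate, relaxed molecules of the two sides at M06-2X/6-311+G(d,p)//B3LYP-D3(BJ)/def2-SVP in the gas phase.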